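The question is which bonds change in `FC(F)[CH2:1][OH:4].c1coc(C[CH:9]=[O:8])c1>>FC(F)[CH:1]=[O:4].c1coc(C[CH2:9][OH:8])c1`, where the transition state lies and how high the barrier is.

C1 carries a difluoromethyl group, the hydroxyl oxygen O4 and two hydrogens, one of them H1, and O4 bears H4. C9 is an aldehyde carbon, double-bonded to O8, and it carries a hydrogen and a furylmethyl group. The ring of that group has five atoms, one of them oxygen, and none of its atoms bears a label. The step drawn here, read from left to right, is an uncatalysed transfer of two hydrogens from an alcohol to a carbonyl group.

Four bonds are drawn to change: H1-C1 and O4-H4 break, while H1-C9 and H4-O8 form. C1-O4 rises to a double bond and C9-O8 drops to a single bond. Both H4 and H1 start on the alcohol and end on the other molecule, so the alcohol becomes an aldehyde and the aldehyde becomes an alcohol.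

The forecaster thought an uncatalysed exchange of this kind would be costly. The forecaster assumed that only a weak complex would hold the two partners in place. It reasoned that the difluoromethyl group would make H1 a poor hydride. C9 was expected to be no eager acceptor of H1. It reasoned that the exchange would be uphill in this direction and that the transition state would lie late. The forecaster argued that H4 would slide toward O8 first and that O4-H4 would change before H1-C1. It concluded that the path would run in two stages through one saddle.

For the path, the level is B3LYP-D3(BJ)/def2-SVP in the gas phase, the energies are given in electronic energy and a barrier is counted from the complex of the two partners, unless something else is named. For the bonds, by bond order is meant the Wiberg bond order in the IAO basis. The bonds to look at are H1-C9, H4-O8, H1-C1 and O4-H4: once 27% of the stretch of the path in which the bonds change lies behind, the electronic energy at B3LYP-D3(BJ)/def2-SVP in the gas phase has come to 20.3 kcal/mol above the complex of the two partners; H1-C9 measures 1.65 Å (bond order 0.12), H4-O8 measures 1.48 Å (0.16), H1-C1 measures 1.11 Å (0.80), O4-H4 measures 0.99 Å (0.71).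

Where does the transition state lie? The transition state is reached at 50% of the stretch of the path in which the bonds change. The blind forecast that the transition state would be late does not hold: early or late is judged here by the bond orders: on average the four forming and breaking bonds have come 52% of their way at the transition state (early under 40%, late over 60%), which makes it central; the place on the way, in per cent of the stretch, is a second measure.

How high is the barrier? The calculation arrives at a barrier that comes to 38.0 kcal/mol above the complex of the two partners, in electronic energy at ωB97M-V/def2-TZVP//B3LYP-D3(BJ)/def2-SVP in the gas phase. The path itself has a barrier that comes to 32.9 kcal/mol above the complex of the two partners, in electronic energy at B3LYP-D3(BJ)/def2-SVP in the gas phase. The blind forecast of 42.0 kcal/mol for the barrier in electronic energy above the complex of the two partners at B3LYP-D3(BJ)/def2-SVP in the gas phase turned out 9.1 kcal/mol too high.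

Do O4-H4 and H1-C1 change one after the other? O4-H4 reaches half of its change at 48% of the stretch of the path in which the bonds change, and H1-C1 reaches half of its change at 50% of that stretch. The blind forecast that O4-H4 would change before H1-C1 along the path stays open: the calculation does not settle it. On the shape of the path, the forecast that the path would run in two stages does not hold: along the path the bonds change in one stage.

A second look goes to H1 and H4: once 98% of the stretch of the path in which the bonds change lies behind, the electronic energy at B3LYP-D3(BJ)/def2-SVP in the gas phase has come to 17.2 kcal/mol above the complex of the two partners; H1-C9 measures 1.11 Å (bond order 0.87), H4-O8 measures 0.98 Å (0.78), H1-C1 measures 1.89 Å (0.06), O4-H4 measures 1.71 Å (0.08). From the point at 98% of that stretch the energy has 9.2 kcal/mol yet to fall to the minimum at the product end of the path. The step has a reaction energy that comes to 8.0 kcal/mol between the minima at the two ends of the path, in electronic energy at B3LYP-D3(BJ)/def2-SVP in the gas phase.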